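The bonds that have to change in `C/[C:2](N)=[N:1]\[C:8](N)=[CH:4]\C>>C[C:2]1(N)[N:1]=[C:8](N)[CH:4]1C` are C2-C4, C8-C4, C8-N1 and C2-N1. The steps classed with this one are steps that start from one molecule, taken from a public data set and computed anew; they share one pattern of bonds with it: a carbon-carbon bond forms, a carbon-nitrogen single bond becomes a double bond, a carbon-carbon double bond becomes a single bond and a carbon-nitrogen double bond becomes a single bond. The sorting looks at the changing bonds and at which of them share an atom, at nothing beyond in the molecule; the members hold up to 10 non-hydrogen atoms. The reactant is an open chain with N1 at its centre: C2 stands on one side of that nitrogen through a double bond, and C8 stands on the other through a single bond. C8 also carries a double bond to C4. C2 bears a methyl group and an amino group, C8 bears an amino group, and C4 bears a methyl group and one hydrogen. C2 and C4 are the two ends of this four-atom unit, and no bond joins them in the reactant. In the step, C2-C4 forms between those two ends. C2-N1 drops to a single bond, C8-N1 rises to a double bond, and C8-C4 drops to a single bond. The product is a four-membered ring of one nitrogen and three carbons, with a carbon-nitrogen double bond inside it. C2 now carries four single bonds, to N1, C4, its methyl group and its amino group, and C4 is bonded to C2, C8, its methyl group and its hydrogen. Both barriers are electronic energies in the gas phase, counted from the minimum at the reactant end of the path, on geometries from B3LYP-D3(BJ)/def2-SVP. The barrier of this step: 31.3 kcal/mol at B3LYP/def2-SVP; 30.9 kcal/mol at B3LYP-D3(BJ)/def2-SVP; the move, -0.4 kcal/mol. Of its class 289 steps are computed alike: for them that move has a median of -0.3 kcal/mol, and eight of ten lie between -0.8 kcal/mol and +0.1 kcal/mol: this step lies inside that span. The class's median move is small, -0.3 kcal/mol, so it is the allowance that counts; for a next step computed alike expect the barrier at B3LYP-D3(BJ)/def2-SVP within 0.5 kcal/mol of its barrier at B3LYP/def2-SVP plus the class's median: it held in eight of ten or more of these steps. With nothing added this step's barriers at B3LYP/def2-SVP and at B3LYP-D3(BJ)/def2-SVP lie 0.4 kcal/mol apart; the class's median added gives a sum of 31.0 kcal/mol, 0.1 kcal/mol away: within the allowance. This step is one of the 289 steps counted.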